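Which bonds change in the step `C/[N:3]=[C:5](\C1CCC1)[O:7][c:2]1ccccc1>>C[N:3]([C:5](C1CCC1)=[O:7])[c:2]1ccccc1`, and what sits at its reacting atoms? The step drawn here, read from left to right, is a Chapman rearrangement. In the reactant `C/[N:3]=[C:5](/[O:7][c:2]1ccccc1)C1CCC1`, C2 is a ring carbon of a phenyl group and bears O7, and O7 links that ring to C5. C5 also carries a cyclobutyl group and is double-bonded to N3, which carries a methyl group. This molecule is a phenyl imidate: an imine nitrogen and an aryloxy oxygen share one carbon. O7 has two carbon neighbours here, C2 and C5. The product `C[N:3]([C:5](=[O:7])C1CCC1)[c:2]1ccccc1` is an amide. Its nitrogen, N3, has three carbon neighbours: C2 of the phenyl group, the methyl carbon and C5, and it carries no hydrogen. C5, which bears the cyclobutyl group, is the carbonyl carbon of this amide, and O7 is its carbonyl oxygen, with C5 as its one neighbour. The new bond on the product side is C2-N3, and C2-O7 is gone: C2 passes from O7 to N3. O7-C5 rises to a double bond, and C5-N3 drops to a single bond. The geometries come from B3LYP-D3(BJ)/def2-SVP and stay the same at both levels; all energies are electronic energies in the gas phase; reaction energies are differences between the reactant and the product, each at its lowest located minimum. This step's reaction energy reads -22.5 kcal/mol at B3LYP-D3(BJ)/def2-SVP and -21.3 kcal/mol at ωB97M-V/def2-TZVP: a shift of +1.2 kcal/mol. Over 151 counted steps of this class, shifts run from 0.0 kcal/mol to +2.1 kcal/mol in eight cases of ten, with a median of +1.2 kcal/mol; among those counted, this step lies inside that span. For a further step in this class, its reaction energy at B3LYP-D3(BJ)/def2-SVP plus 1.2 kcal/mol stands for the one at ωB97M-V/def2-TZVP, with a margin of 1.2 kcal/mol, that span's farthest reach from its median; such a margin covers the move from one level to the other and says nothing of the error left at the second. On this step -22.5 kcal/mol plus 1.2 kcal/mol gives -21.3 kcal/mol, which is the value computed at ωB97M-V/def2-TZVP to the tenth.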